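Which bonds have to change in `FC(F)(F)c1ccc(N2C[C:5](=[O+:9][O-:2])C2)cc1>>FC(F)(F)c1ccc(N2C[C:5]3(C2)[O:2][O:9]3)cc1`? C5-O2 forms, and C5-O9 drops to a single bond. O2 and O9 stay joined to each other, and the formal charges they carry on the left, plus on O9 and minus on O2, are gone on the right. The product carries a three-membered ring of one carbon and two oxygens. The four-membered ring with its nitrogen and the benzene ring with its trifluoromethyl group are drawn alike on both sides.

The step drawn here, read from left to right, is a closure of a carbonyl oxide to a dioxirane.

How high is the saddle point between these two ends, and is that height one number or several? What has to be known before any value means anything: which kind of energy, counted from where, at which level? Those terms come first: the setting, unless another is named: electronic energy, ωB97M-V/def2-TZVP//B3LYP-D3(BJ)/def2-SVP, the gas phase, with a barrier measured from the reactant at its lowest located minimum. The step has a barrier of 16.0 kcal/mol in electronic energy above the reactant at its lowest located minimum at ωB97M-V/def2-TZVP//B3LYP-D3(BJ)/def2-SVP in the gas phase.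

That is bare electronic energy, and a sceptic asks what the vibrations do to it. With zero-point energy counted, the step has a barrier of 14.9 kcal/mol in electronic energy with zero-point energy above the reactant at its lowest located minimum at ωB97M-V/def2-TZVP//B3LYP-D3(BJ)/def2-SVP in the gas phase. What does enthalpy make of it? Enthalpy brings a barrier of 14.7 kcal/mol in enthalpy above the reactant at its lowest located minimum at ωB97M-V/def2-TZVP//B3LYP-D3(BJ)/def2-SVP in the gas phase. And free energy? The calculation arrives at a barrier of 14.8 kcal/mol in free energy (harmonic, 1 atm) above the reactant at its lowest located minimum at ωB97M-V/def2-TZVP//B3LYP-D3(BJ)/def2-SVP in the gas phase. That figure treats every vibration as harmonic; what if the soft ones are handled otherwise? The treatment of low modes after Grimme places each vibration's entropy between that of a harmonic oscillator and that of a free rotor, closer to the rotor the softer the vibration, while zero-point energy and enthalpy stay harmonic. Handled that way, the step has a barrier of 15.0 kcal/mol in free energy (low modes after Grimme, 1 atm) above the reactant at its lowest located minimum at ωB97M-V/def2-TZVP//B3LYP-D3(BJ)/def2-SVP in the gas phase. Does the standard state matter? Harmonic free energy at the other standard state comes to a barrier of 14.8 kcal/mol in free energy (harmonic, 1 M) above the reactant at its lowest located minimum at ωB97M-V/def2-TZVP//B3LYP-D3(BJ)/def2-SVP in the gas phase. The low-mode treatment there gives a barrier of 15.0 kcal/mol in free energy (low modes after Grimme, 1 M) above the reactant at its lowest located minimum at ωB97M-V/def2-TZVP//B3LYP-D3(BJ)/def2-SVP in the gas phase.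

The same change of kind can be followed at the level of the geometry too. There, the barrier, counted from the reactant at its lowest located minimum, falls by 1.3 kcal/mol when enthalpy takes the place of electronic energy at B3LYP-D3(BJ)/def2-SVP in the gas phase. Likewise, the barrier, counted from the reactant at its lowest located minimum, falls by 1.2 kcal/mol when free energy (harmonic, 1 atm) takes the place of electronic energy at B3LYP-D3(BJ)/def2-SVP in the gas phase. And the barrier, counted from the reactant at its lowest located minimum, falls by 1.2 kcal/mol when free energy (harmonic, 1 M) takes the place of electronic energy at B3LYP-D3(BJ)/def2-SVP in the gas phase.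

Now the level: what happens when the structures stay fixed and only the method of the energy changes? With the saddle point and the minima on both sides kept as optimised at B3LYP-D3(BJ)/def2-SVP, the barrier in electronic energy above the reactant at its lowest located minimum in the gas phase comes to 19.0 kcal/mol at B3LYP-D3(BJ)/def2-SVP, 17.7 kcal/mol at B3LYP-D3(BJ)/6-31G(d), 18.9 kcal/mol at M06-2X/6-311+G(d,p), 19.4 kcal/mol at ωB97X-D/def2-SVP and 16.0 kcal/mol at ωB97M-V/def2-TZVP. Taken one at a time against the geometry's own level, going from B3LYP-D3(BJ)/def2-SVP to B3LYP-D3(BJ)/6-31G(d)//B3LYP-D3(BJ)/def2-SVP, in electronic energy in the gas phase, lowers the barrier, counted from the reactant at its lowest located minimum, by 1.3 kcal/mol. Next, going from B3LYP-D3(BJ)/def2-SVP to M06-2X/6-311+G(d,p)//B3LYP-D3(BJ)/def2-SVP, in electronic energy in the gas phase, moves the barrier, counted from the reactant at its lowest located minimum, by 0.1 kcal/mol: the two values count as about the same. Last, going from B3LYP-D3(BJ)/def2-SVP to ωB97X-D/def2-SVP//B3LYP-D3(BJ)/def2-SVP, in electronic energy in the gas phase, moves the barrier, counted from the reactant at its lowest located minimum, by 0.4 kcal/mol: the two values count as about the same.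

Where does the step lead? The step has a reaction energy of -25.3 kcal/mol in electronic energy between the minima at the two ends of the path at B3LYP-D3(BJ)/def2-SVP in the gas phase. It also shows a reaction energy of -28.9 kcal/mol in electronic energy between the minima at the two ends of the path at ωB97M-V/def2-TZVP//B3LYP-D3(BJ)/def2-SVP in the gas phase.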